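`C/[C:7]([N:6]=[N+:4]=[N-:3])=[N:1]\c1ccc(Cl)cc1`

The one bond that has to be made is N1-N3, which forms between the imine nitrogen N1 and the terminal nitrogen N3 of the azide group, and no bond breaks outright. The reactant is `C/[C:7]([N:6]=[N+:4]=[N-:3])=[N:1]\c1ccc(Cl)cc1`. Its carbon C7 carries three things: a methyl group, the azide group through N6, and a double bond to N1. Along the azide group, N6 is joined to C7 by a single bond and to the central nitrogen N4 by a double bond, and N4 is joined to N3 by a double bond. N4 bears a formal positive charge and N3 a formal negative charge. N1 carries a para-chlorophenyl group, a benzene ring with the chlorine opposite the point of attachment. The five atoms N1, C7, N6, N4 and N3 thus form an open chain whose two ends are the partners of the new bond. When these ends join, the chain closes on itself. The product is `C[c:7]1[n:6][n:4][n:3][n:1]1-c1ccc(Cl)cc1`. It holds a five-membered ring of one carbon and four nitrogen atoms, and it carries no formal charges. Written with alternating bonds, this ring shows how the old bonds are redrawn: C7-N6 rises to a double bond, and N1-C7 and N6-N4 each drop to a single bond. The substituents stay where they were. The methyl group remains on C7, and the para-chlorophenyl group remains on N1, which now stands in the ring between C7 and N3. N3, N4 and N6 carry no substituent in the product. Reactant and product are isomers, since no atom is gained or lost.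

As drawn, this reaction is an azide-tetrazole ring closure; a card of that class is counted over 31 such reactions that we have computed ourselves, each with a path that joins its two ends; all of them start from an acetimidoyl azide. At ωB97M-V/def2-TZVP//B3LYP-D3(BJ)/def2-SVP in the gas phase, all energies are electronic; a barrier counts from the minimum at the reactant end of the path. On the card the middle eight tenths of the barriers run from 13.7 kcal/mol to 15.7 kcal/mol, around a median of 15.1 kcal/mol. As an estimate for a member left out, the median of the others has a mean absolute error of 0.8 kcal/mol; for 97% of the members it lies within two kcal/mol. Made without this reaction, the estimate is 15.0 kcal/mol. Computed for this reaction itself, the barrier is 15.1 kcal/mol. Among the card's barriers this one lies inside the span that holds eight of ten. The estimate came out 0.1 kcal/mol too low, a miss smaller than the card's mean error of 0.8 kcal/mol. At the saddle point, N1-N3 measures 2.13 Å to 2.19 Å in eight of ten of the card's reactions, 2.16 Å by the card's estimate and 2.16 Å in the calculation. The saddle point is early, judged by how far the bond changes have come.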